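Let us start with what you can see in `C1CC[CH:8]([CH2:7][O:3][CH:2]=[O:1])C1`. A five-membered carbon ring carries one side chain on C8, and C8 also bears the hydrogen H8. The side chain begins with the methylene carbon C7, which is bonded to the oxygen O3. O3 belongs to a formate group: it is joined to C2, and C2 carries a hydrogen of its own and the doubly bonded oxygen O1. The products are `[O:3]=[CH:2][OH:1]` and `[CH2:7]=[C:8]1CCCC1`. What has to happen to get there? H8-O1 forms. H8-C8 breaks, and C7-O3 breaks as well. C8-C7 rises to a double bond. Inside the formate group, O3-C2 rises to a double bond and C2-O1 drops to a single bond. Count the reacting atoms, O1, C2, O3, C7, C8 and H8, and you have a ring of six atoms at the transition state.

What would one say from the structures alone? A forecaster who saw no number reasoned that a cyclic shift of electrons around these six atoms should go through a single transition state in one stage. It reasoned that C7 is a primary carbon that would support positive charge poorly, so that C7-O3 should not run ahead of the hydrogen transfer. The forecaster thought that O1 would start the flow of electrons, so that H8-O1 would change before C7-O3. Bond making and bond breaking were expected to be balanced, and the transition state was therefore expected to be central. For the barrier, the forecaster reasoned that an unactivated primary formate should lie toward the top of the range it assumed for eliminations of this kind.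

Now we walk along the computed path, and two conventions come first. On energies: unless something else is named, an energy here is an electronic energy at B3LYP-D3(BJ)/def2-SVP in the gas phase, and a barrier is counted from the minimum at the reactant end of the path. On the electronic measures, the charges are IAO charges and the bond orders are of Wiberg's kind, in the IAO basis.

Where do the three bonds that form or break stand on the way up? Keep your eye on the two bonds to H8 and on the link between C7 and O3: 25% into the stretch of the path in which the bonds change, the electronic energy at B3LYP-D3(BJ)/def2-SVP in the gas phase stands at 28.5 kcal/mol above the minimum at the reactant end of the path; H8-O1 is 1.69 Å long (bond order 0.07), H8-C8 is 1.08 Å long (0.82), C7-O3 is 1.66 Å long (0.81).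

How high is the top? The climb ends in a barrier of 48.6 kcal/mol in electronic energy above the minimum at the reactant end of the path at B3LYP-D3(BJ)/def2-SVP in the gas phase. On the same geometry, a second functional yields a barrier of 53.3 kcal/mol in electronic energy above the minimum at the reactant end of the path at ωB97M-V/def2-TZVP//B3LYP-D3(BJ)/def2-SVP in the gas phase. As for the height, the blind forecast of 46.0 kcal/mol for the barrier in electronic energy above the minimum at the reactant end of the path at B3LYP-D3(BJ)/def2-SVP in the gas phase lies 2.6 kcal/mol under the calculated value.

And where on the path is that top? The blind forecast that the transition state would be central holds: judged by how far the bond changes have come, the transition state is central.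

Is there any pause on the way, any second hump? Concerning the shape of the path, the forecast that the path would run in one stage holds: the path has a single stage.

Next, the sequence of the bonds, a question you will want to ask of every ring-shaped transition state. The forecast that H8-O1 would change before C7-O3 along the path stays open: the calculation does not settle it.

Finally, go to the product end and look at the same three contacts once again, where formic acid and the alkene are parting: 97% into the stretch of the path in which the bonds change, the electronic energy at B3LYP-D3(BJ)/def2-SVP in the gas phase stands at 29.5 kcal/mol above the minimum at the reactant end of the path; H8-O1 is 0.99 Å long (bond order 0.74), H8-C8 is 1.77 Å long (0.08), C7-O3 is 2.22 Å long (0.07).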